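The bonds to be made and broken are read from the labelled reaction, `COC[CH2:5][CH2:8][S@:3](C)=[O:6]>>COC[CH:5]=[CH2:8].C[S:3][OH:6]`. As drawn, from left to right, this step is a sulfoxide syn elimination. H5-O6 is the one bond that forms; H5-C5 and C8-S3 are the two that break. The reactant is an open-chain sulfoxide in which S3 carries a methyl group, a double bond to O6, and the methylene carbon C8. S3 is a stereocentre in the reactant as drawn, and neither product has one. C8 is joined to C5, a second methylene carbon, which holds H5 and also carries a methoxymethyl group. H5 passes from C5 to O6, and S3 leaves C8. C5-C8 rises to a double bond in the product allyl methyl ether, and S3-O6 drops to a single bond. The other product is methanesulfenic acid, with its methyl group on S3, then O6, then H5. The level is B3LYP-D3(BJ)/def2-SVP throughout, and the kind of energy is electronic; barriers are heights above the reactant at its lowest located minimum; the geometries are those optimised in the gas phase, and a solvent model enters by single-point energies on them. For this step a barrier of 25.5 kcal/mol in the gas phase stands beside one of 27.6 kcal/mol in a conductor-like polarizable continuum model of acetonitrile; that makes a shift of +2.1 kcal/mol. Looking at all 106 counted steps of this class, the median of the shifts is +2.0 kcal/mol, and +0.8 kcal/mol to +3.0 kcal/mol is the span of eight in ten; this step is one of the counted; it lies within that span. Where a further step of this class comes in, to get the barrier in the conductor-like model of acetonitrile, add 2.0 kcal/mol to the one in the gas phase; the margin that goes with the estimate is 1.2 kcal/mol, the span's greatest distance from the median; no error of a continuum model is in that margin, only the spread of the shift; the margin of this class is larger than half of its median shift (1.2 kcal/mol against 2.0 kcal/mol): in eight of ten counted steps the barrier shifts the same way, by +0.8 kcal/mol at one end and +3.0 kcal/mol at the other. With this step's own numbers the rule reads 25.5 kcal/mol plus 2.0 kcal/mol, or 27.5 kcal/mol; computed in the conductor-like model of acetonitrile, the barrier is 27.6 kcal/mol, so that 0.1 kcal/mol lies between the two, inside the margin; had nothing been added, 2.1 kcal/mol would lie between the two. This step's gas-phase barrier is better taken from ωB97M-V/def2-TZVP, which on the same geometries gives 38.0 kcal/mol.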